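In `CO[C:6]1=[N:9][C@H:3]([N+](=O)[O-])[CH2:4]1` a methoxy group sits on C6 and a nitro group sits on C3. C6 is double-bonded to N9 and single-bonded to C4. C3 bears one hydrogen besides the nitro group and is single-bonded to N9 and to C4. C4 is a methylene with two hydrogens and no other group. The drawn reactant is therefore a four-membered ring of three carbons and one nitrogen. C6 and C3 are not bonded to each other: N9 links them on one side and C4 on the other.

What does the reaction do to this ring? The change as drawn is `CO[C:6]1=[N:9][C@H:3]([N+](=O)[O-])[CH2:4]1>>CO[C:6](/[N:9]=[CH:3]/[N+](=O)[O-])=[CH2:4]`. C4-C3 breaks and the ring opens. C4-C6 rises to a double bond, N9-C3 rises to a double bond, and C6-N9 drops to a single bond. Each of the four ring bonds changes, and no new bond joins atoms that were apart in the reactant.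

What is left once the ring has opened? The product is the open chain `[CH2:4]=[C:6](/[N:9]=[CH:3]/[N+](=O)[O-])OC`. Read from one end, the methylene C4 is double-bonded to C6, which still bears the methoxy group. N9 comes next, single-bonded to C6 and double-bonded to C3, and C3 still bears its hydrogen and the nitro group. C3 is a stereocentre in the reactant, with four different neighbours. In the product it has three neighbours and the stereocentre is gone. The methoxy and nitro groups keep all their own bonds as drawn.

How high is the pass from the ring to the chain?

Energies are electronic, at B3LYP-D3(BJ)/def2-SVP; the barrier is counted from the minimum at the reactant end of the path; each number in a solvent rests on single points at the gas-phase geometries and is set against the gas phase; 0.5 kcal/mol or less counts as about the same.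

For this ring opening the calculation finds a barrier of 37.5 kcal/mol in the gas phase.

Acetonitrile raises the barrier by 0.1 kcal/mol in the conductor-like model and raises it by 1.1 kcal/mol in SMD: the first counts as about the same as in the gas phase.

Toluene raises the barrier by 0.1 kcal/mol in the conductor-like model and raises it by 0.7 kcal/mol in SMD: the first counts as about the same as in the gas phase.

In the conductor-like model the barrier comes out about the same in acetonitrile and in toluene: 0.0 kcal/mol apart.

Charges are IAO charges.

The labelled atoms are C3, C4, C6 and N9, the atoms of the drawn ring, and the bonds that change at them are C4-C3, which breaks, C4-C6 and N9-C3, which each rise to a double bond, and C6-N9, which drops to a single bond.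

Signs aside, the labelled atoms bear about as much charge at the transition state as at the reactant end of the path.

Take 100 steps computed alike whose labelled atoms bear about as much charge, signs aside, at the transition state: acetonitrile in the conductor-like model lowers the barrier in 48 of them, leaves it about the same in 35 and raises it in 17; this step is among the 35 with about the same barrier; in SMD acetonitrile raises this step's barrier.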